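Let me begin with what our forecaster could see, and what it could not. It had the drawing of this step, the list of changing bonds and the setting of the calculation. It had no number from that calculation. You get the same drawing: `COc1ccc(-c2nc3cc[nH]cc-3n2)c([S@@:8]([CH2:1][CH:4]=[CH2:5])=[O:9])c1>>c1(nc2c[nH]ccc-2n1)-c1c([S:8][O:9][CH2:5][CH:4]=[CH2:1])cc(OC)cc1`.

What can you read off it? In the reactant, S8 carries the allyl chain through C1, a double bond to O9 and an aryl ring. That ring bears a methoxy group and, on the carbon next to the sulfur-bearing one, a fused bicyclic heteroaryl group. In the product, O9 sits between S8 and C5, and the allyl chain is bonded to sulfur only through that oxygen. So C5-O9 forms and C1-S8 breaks. S8-O9 drops to a single bond, C4-C1 turns into a double bond, and C5-C4 drops to a single bond. As drawn, the step is a [2,3]-sigmatropic shift of an allyl sulfoxide.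

How high should the barrier be? The forecaster reasoned that the step should be uphill. It argued that a strong sulfinyl bond is traded for a weak sulfur-oxygen single bond, and that the new carbon-oxygen bond offsets part of this. The forecaster expected the cyclic arrangement to keep the process concerted and to avoid radical fragments. The barrier should then lie far beneath the sulfur-carbon bond strength. The forecaster also thought that a ring nitrogen of the heteroaryl group lies close to sulfur. That contact should stabilise the transition state slightly, and the methoxy group might help a little. It concluded that the barrier should sit slightly under that of a plain aryl sulfoxide.

And the geometry? The forecaster pictured a transition state with cleavage more advanced than formation. C1-S8 should be strongly stretched, and C5-O9 should be well short of complete.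

Now let us turn to the calculation. The origin of both geometries and energies is OrbMol v2 (a neural network potential). Throughout, counting starts at the minimum at the start of the path, in gas-phase electronic energy.

Take the energies. The step carries a 2.5 kcal/mol reaction energy between the path's two minima. Its climb comes out as a 25.4 kcal/mol barrier. The blind guess of 19.5 kcal/mol for the barrier was 5.9 kcal/mol too low. The path was traced from a single initial conformer.

Next, the bonds. Bond orders are Wiberg's, computed with GFN2-xTB. How far have they changed at the saddle point? The two drawn bonds show a bond order of 0.41 for C5-O9 at the saddle point and a bond order of 0.35 for C1-S8. The three remaining bonds have a bond order of 1.54 for S8-O9, a bond order of 1.52 for C4-C1 and a bond order of 1.39 for C5-C4.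

What about the lengths? For the bond that breaks, the reactant has C1-S8 of length 1.84 Å at the path's start, and the optimised saddle point shows C1-S8 at 2.39 Å in the transition structure. The forecast of 2.40 Å for C1-S8 lay 0.01 Å too long.

Then look at the bond that forms. The product has C5-O9 measuring 1.44 Å at the product end, and the saddle point has C5-O9 at 1.92 Å at the saddle point. The forecast of 2.10 Å for C5-O9 came out 0.18 Å too long. The potential approximates ωB97M-V/def2-TZVPD. The energy of the saddle point was lowered by three tenths of a kcal/mol, a correction fitted to DFT on like steps.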